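The ring of atoms in which the bonds change can be read from the reaction as drawn: `CS[c:8]1o[cH:7][cH:9][cH:1]1.c1ccc([N:3]=[O:2])cc1>>CS[C@:8]12O[C@H:7]([CH:9]=[CH:1]1)[O:2][N:3]2c1ccccc1`. Six atoms belong to it. C8, C1, C9 and C7 are the four carbons of the oxygen-containing ring of the first molecule; C8 and C7 flank the ring oxygen, and C8 carries the methylthio group. N3 and O2 are the nitrogen and oxygen of the second molecule, and N3 is the atom bonded to phenyl. Two bonds form, C8-N3 and C7-O2. C1-C9 rises to a double bond, C8-C1 drops to a single bond, C9-C7 drops to a single bond, and N3-O2 drops to a single bond. The saddle point discussed here is endo, with phenyl as the reference group. As drawn, from left to right, this step is a hetero-Diels-Alder reaction of a diene with a heterodienophile.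

How high is the barrier of this step? From which starting point is that height counted, and how far does the number move when the starting point, the level or the surroundings change?

Any answer needs a convention: unless the sentence names something else, read every energy as electronic energy at ωB97M-V/def2-TZVP on geometries from B3LYP-D3(BJ)/def2-SVP in the gas phase and every barrier as measured from the separated molecules. On that footing the step has a barrier that comes to 14.8 kcal/mol in electronic energy above the separated molecules at ωB97M-V/def2-TZVP//B3LYP-D3(BJ)/def2-SVP in the gas phase. The minimum at the reactant end of the path is the complex of the two partners, and a count can start there as well. The same saddle point then carries a barrier that comes to 20.1 kcal/mol in electronic energy above the complex of the two partners at ωB97M-V/def2-TZVP//B3LYP-D3(BJ)/def2-SVP in the gas phase. How far apart do the two zeros lie at the level of the geometries? Counted from the complex of the two partners the barrier in electronic energy at B3LYP-D3(BJ)/def2-SVP in the gas phase is 9.4 kcal/mol higher than counted from the separated molecules. Keep basis-set superposition in mind: with a double-zeta basis, partners that sit close use each other's basis functions, so the complex and the saddle point both come out a few kcal/mol too low relative to the separated molecules.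

A separate question concerns the method applied to structures that stay fixed. What does each method make of them? One set of structures, the saddle point and the minima on both sides as optimised at B3LYP-D3(BJ)/def2-SVP, gives a barrier in electronic energy above the separated molecules in the gas phase of 9.0 kcal/mol at B3LYP-D3(BJ)/def2-SVP, 14.4 kcal/mol at M06-2X/def2-TZVP, 13.6 kcal/mol at ωB97X-D/def2-SVP and 14.8 kcal/mol at ωB97M-V/def2-TZVP. Two of these shifts can be stated on their own. From B3LYP-D3(BJ)/def2-SVP to M06-2X/def2-TZVP//B3LYP-D3(BJ)/def2-SVP the barrier, counted from the separated molecules, rises by 5.4 kcal/mol; both barriers are in electronic energy in the gas phase. Likewise, from B3LYP-D3(BJ)/def2-SVP to ωB97X-D/def2-SVP//B3LYP-D3(BJ)/def2-SVP the barrier, counted from the separated molecules, rises by 4.6 kcal/mol; both barriers are in electronic energy in the gas phase.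

What happens to the barrier once a continuum surrounds the molecules? Three treatments address this. The barrier, counted from the separated molecules, moves by 0.6 kcal/mol on the way from the gas phase into a conductor-like polarizable continuum model of toluene, at B3LYP-D3(BJ)/def2-SVP, in electronic energy: the two values count as about the same. Next, the barrier, counted from the separated molecules, moves by 0.7 kcal/mol on the way from the gas phase into the SMD (solvation model based on density) continuum model of toluene, at B3LYP-D3(BJ)/def2-SVP, in electronic energy: the two values count as about the same. Finally, the barrier, counted from the separated molecules, moves by 0.3 kcal/mol on the way from the gas phase into the SMD (solvation model based on density) continuum model of acetonitrile, at B3LYP-D3(BJ)/def2-SVP, in electronic energy: the two values count as about the same.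

Where does the step lead, once the new ring has closed? The calculation arrives at a reaction energy that comes to 6.1 kcal/mol in electronic energy between the minima at the two ends of the path at B3LYP-D3(BJ)/def2-SVP in the gas phase. It closes at a reaction energy that comes to -0.8 kcal/mol in electronic energy between the minima at the two ends of the path at ωB97M-V/def2-TZVP//B3LYP-D3(BJ)/def2-SVP in the gas phase.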